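Student: What has to happen for `C[CH:9](C(N)(N)[C:8](O)=[O:1])[CH2:7][OH:2]>>C[CH:9]1C(N)(N)[C:8]1(O)[OH:1].[O:2]=[CH2:7]` to take place, and how high is the barrier of that step?

Tutor: C9-C8 and O1-H2 have to be made, and C9-C7 and O2-H2 have to be broken. In this step, as in every member of its class, a carbon-carbon bond forms, a hydrogen-oxygen bond forms, a carbon-carbon bond breaks, a hydrogen-oxygen bond breaks, a carbon-oxygen single bond becomes a double bond and a carbon-oxygen double bond becomes a single bond; the members are steps that start from one molecule, all from two public data sets and recomputed here. Membership goes by the changing bonds and by which of them share an atom, not by what else the molecule bears; the largest member has 10 non-hydrogen atoms. Start with the reactant, a single open-chain molecule that is a carboxylic acid. Its acid carbon, C8, carries a hydroxyl group and the doubly bonded O1. C8 is attached to an unlabelled carbon that carries both amino groups and no hydrogen. That carbon is joined in turn to C9, which bears a methyl group and a hydrogen. The fourth neighbour of C9 is the methylene carbon C7, and C7 carries the hydroxyl group made up of O2 and H2 at the end of the chain. Reading along the chain from the acid end, the atoms run C8, the diamino carbon, C9, C7, O2. In the reactant O1 bears no hydrogen, and C8 and C9 are linked only through the diamino carbon. At the saddle point the reacting atoms C9, C8, O1, H2, O2 and C7 form a ring of six atoms. C7-O2 rises to a double bond, and C8-O1 drops to a single bond. Two molecules result. C7 and O2 end up as formaldehyde. The other product is a cyclopropane: the new bond C9-C8 closes a three-membered ring with the diamino carbon, and C8 now bears two hydroxyl groups, one of them O1-H2. The two barriers are taken from the minimum at the reactant end of the path; one level serves throughout, B3LYP-D3(BJ)/def2-SVP, for geometries and harmonic frequencies too; free energies are for an ideal gas at 1 atm, 298.15 K; in this class one molecule passes through the saddle point. A free energy of activation holds more than the electronic barrier: the changes in zero-point energy and thermal enthalpy, and the entropy change times minus the temperature. In free energy the barrier of this step reads 67.1 kcal/mol, in electronic energy 71.8 kcal/mol: they differ by the correction, -4.7 kcal/mol. -0.1 kcal/mol is the entropy term by itself: translation and nearly all rotation of the single molecule carry through to the saddle point unchanged. In the 162 steps counted for this class the median correction is -2.6 kcal/mol, four in five from -4.0 kcal/mol to -1.5 kcal/mol; this step's correction lies under that range. Taking 2.6 kcal/mol off the electronic barrier of each of these steps gave the one in free energy to within 1.4 kcal/mol in at least four cases in five: the margin to keep. Applied here the rule yields 69.2 kcal/mol, the calculation 67.1 kcal/mol; that leaves 2.1 kcal/mol, which is outside the margin.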